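Problem. An acylurea with a tert-butyl group on its acyl carbon splits into an alkene and a four-membered ring: `C[C:1](C)([C:9](=O)N[C:2](N)=[O:3])[CH3:8]>>C[C:1](C)=[CH2:8].N[CH:2]1N[C:9](=O)[O:3]1`. How high is the barrier of this step, and what is its reaction energy? The convention for the answer is this: what follows is electronic energy at B3LYP-D3/TZVP in the gas phase wherever nothing else is named, with each barrier counted from the reactant as the data set optimised it on its own. The energies are the RGD1 data set's own, at B3LYP-D3/TZVP; the set assigned the saddle point to this reaction with a trained classifier and reports no path followed from it at a DFT level; bond orders and charges are ours, at B3LYP-D3(BJ)/def2-SVP on the data set's geometries.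

Solution. The structures are read before any number is asked for. In the reactant `C[C:1](C)([CH3:8])[C:9](=O)N[C:2](N)=[O:3]` the quaternary carbon C1 carries three methyl groups, one of them C8 with its hydrogen H8, and the acyl carbon C9. C9 is joined through a nitrogen to the urea carbon C2, which is double-bonded to O3. The products are `[CH2:8]=[C:1](C)C` and `N[CH:2]1N[C:9](=O)[O:3]1`. In the alkene, C1 and C8 share a double bond and C9 is gone from C1. In the ring, O3 bridges C2 and C9, and C2 carries the former H8. Four bonds therefore change as drawn: C8-H8 breaks, C1-C9 breaks, C2-H8 forms and C9-O3 forms. Beside them, C1-C8 rises to a double bond and C2-O3 drops to a single bond. The reacting atoms C1, C8, H8, C2, O3 and C9 close a ring of six atoms at the saddle point.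

What does this ring look like at the saddle point? The geometry shows 1.44 Å for C2-H8 and 1.53 Å for C9-O3 and 1.26 Å for C8-H8 and 2.12 Å for C1-C9 at the transition state.

How far has each of the four bonds changed there? For what comes next, charges are IAO charges and bond orders are Wiberg bond orders in the IAO basis, at B3LYP-D3(BJ)/def2-SVP on the data set's geometries. Of the two new bonds, the bond order of C2-H8 at the transition state, 0.34, is smaller than that of C9-O3, 0.74. Of the two breaking bonds, the bond order of C8-H8 at the transition state, 0.58, is larger than that of C1-C9, 0.38. In shares of the whole change, C9-O3 has made 76% of its change in bond order at the transition state, and C1-C9 has made 59% of its change in bond order. For the hydrogen, C2-H8 has made 37% of its change in bond order, and C8-H8 has made 39% of its change in bond order. On the two bonds to H8: at the transition state, C8-H8 and C2-H8 are about equally far along.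

Do the two bonds that alter only in order show a change as well? The calculation gives a C1-C8 bond order of 1.28 at the transition state and a C2-O3 bond order of 1.05.

Is H8 handed over with much charge on it? The calculation gives a charge of 0.11 e on H8, between a charge of -0.31 e on C8 and a charge of 0.37 e on C2.

Where does the saddle point stand between the two sides, and how evenly do the bonds change? Averaged, on average the four forming and breaking bonds stand at 53% of their change in bond order, and the transition state is central. The evenness is expressed by a synchronicity of 0.82 at the transition state.

How high is the climb? The calculation gives a barrier of 114.8 kcal/mol in electronic energy at B3LYP-D3/TZVP in the gas phase (above the reactant as the data set optimised it on its own).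

What do one molecule turned into two, and a four-membered ring among them, mean for the energy balance? The calculation gives a reaction energy of 55.2 kcal/mol in electronic energy at B3LYP-D3/TZVP in the gas phase (between the molecules of the two sides, each as the data set optimised it on its own).

What remains for the back reaction? The calculation gives a reverse barrier of 59.6 kcal/mol in electronic energy at B3LYP-D3/TZVP in the gas phase (above the separate products, each as the data set optimised it on its own).

In short: a barrier of 114.8 kcal/mol in electronic energy at B3LYP-D3/TZVP in the gas phase (above the reactant as the data set optimised it on its own); a reaction energy of 55.2 kcal/mol in electronic energy at B3LYP-D3/TZVP in the gas phase (between the molecules of the two sides, each as the data set optimised it on its own).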